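We begin with what the forecaster could see, and what it could not. It had the structures, the bonds that change, the level, the medium and the question, and it had no number from the calculation. So let us put the step on the board as it had it: `CC(=O)N1[CH2:1][CH:8]=[C:3](C(C)=O)[CH2:9]1>>CC(=O)n1[cH:1][cH:8][c:3](C(C)=O)[cH:9]1.[H][H]`. The step drawn here, read from left to right, is a loss of dihydrogen from a five-membered ring (a 1,4-elimination across the ring).

Read the left side starting from the nitrogen. The ring has five atoms: the nitrogen, C1, C8, C3 and C9. The nitrogen carries an acetyl group, and C3 carries a second one. C8 and C3 share the ring double bond. C1 and C9 flank the nitrogen as the two saturated ring carbons, and the hydrogens that leave sit there, H1 on C1 and H9 on C9. On the right stand a ring with no saturated carbon left and one molecule of dihydrogen. H1-C1 and C9-H9 break, and H1-H9 forms. What nobody can read off the drawing is how far each of these bonds has gone at the saddle point, or how high that saddle point stands.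

The forecaster pictured H1 and H9 closing on each other across the ring as both bonds to carbon stretched. The forecaster reasoned that H1-C1 and C9-H9 must be substantially broken before the weak, still-forming H1-H9 repaid them. That debt should set the height of the barrier. The forecaster argued that the two flanking carbons were nearly alike, so that the transfer would be symmetric. A symmetric transfer should pass through a roughly central transition state. There C9-H9 should be clearly stretched. H1-H9 should have contracted into a bonding distance, with the final bond still to come.

Now to the calculation. The saddle point has a single imaginary frequency of 1690i cm-1, and the path runs in one stage.

How close are the two hydrogens at the top? They stand at an H1-H9 distance of 1.09 Å at the transition state. The forecast of 1.04 Å for H1-H9 came out 0.05 Å too short, which counts as a hit. The path ends at an H1-H9 distance of 0.76 Å at the product end of the path.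

And the bonds to carbon? On one side the path starts from a C9-H9 distance of 1.11 Å at the reactant end of the path and reaches a C9-H9 distance of 1.49 Å at the transition state. The forecast of 1.48 Å for C9-H9 came out 0.01 Å too short, which counts as a hit. On the other side we go from an H1-C1 distance of 1.11 Å at the reactant end of the path to an H1-C1 distance of 1.52 Å at the transition state. H1-C1 at the transition state, 1.52 Å, and C9-H9, 1.49 Å, are about the same.

We switch from lengths to bond orders, which let us compare the bonds on one scale. By bond order is meant the Wiberg bond order in the IAO basis, by charge the IAO charge, at B3LYP-D3(BJ)/def2-SVP. At the saddle point the leaving hydrogens stay bound to carbon with a bond order of 0.46 for H1-C1 at the transition state and a bond order of 0.48 for C9-H9. The bond order of H1-C1 at the transition state, 0.46, and that of C9-H9, 0.48, are about the same. Between the two hydrogens we find a bond order of 0.40 for H1-H9 at the transition state. Inside the ring the board gets a bond order of 1.25 for C1-C8, a bond order of 1.19 for C3-C9 and a bond order of 1.56 for C8-C3.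

What do the two hydrogens carry? At the start we write down H1 with a charge of 0.15 e at the reactant end of the path and H9 with a charge of 0.14 e. At the saddle point they come to H1 with a charge of 0.01 e at the transition state and H9 with a charge of 0.00 e. The carbons they leave start as C1 with a charge of -0.13 e at the reactant end of the path and C9 with a charge of -0.14 e. At the saddle point these two read C1 with a charge of -0.08 e at the transition state and C9 with a charge of -0.08 e.

Next comes the motion across the saddle point. H1-H9 makes up 56% of the stretching of the three forming and breaking bonds in the imaginary mode, while H1-C1 makes up 22% of the stretching of the three forming and breaking bonds in the imaginary mode and C9-H9 makes up 22% of the stretching of the three forming and breaking bonds in the imaginary mode.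

So where on the path does this structure stand? H1-H9 has covered 41% of the way to its product bond order at the transition state. H1-C1 has covered 50% of the way to its product bond order, and C9-H9 has covered 48% of the way to its product bond order. H1-C1 and C9-H9 are about equally far along at the transition state, and along the path H1-C1 and C9-H9 change together. The three forming and breaking bonds have made 46% of their change in bond order on average at the transition state. The blind forecast that the transition state would be central holds: this is a central transition state.

That leaves the energies. Unless something else is named, an energy here is a free energy (low modes after Grimme, 1 M) at PBE0-D3(BJ)/def2-SVP on geometries from B3LYP-D3(BJ)/def2-SVP in the gas phase, and a barrier is counted from the reactant at its lowest located minimum. The two sides of the step differ by a reaction energy of 6.2 kcal/mol in free energy (low modes after Grimme, 1 M) between the separate, relaxed molecules of the two sides at PBE0-D3(BJ)/def2-SVP//B3LYP-D3(BJ)/def2-SVP in the gas phase. The climb to the saddle point comes out as a barrier of 52.5 kcal/mol in free energy (low modes after Grimme, 1 M) above the reactant at its lowest located minimum at PBE0-D3(BJ)/def2-SVP//B3LYP-D3(BJ)/def2-SVP in the gas phase. The blind forecast of 44.0 kcal/mol for the barrier in free energy (low modes after Grimme, 1 M) above the reactant at its lowest located minimum at PBE0-D3(BJ)/def2-SVP//B3LYP-D3(BJ)/def2-SVP in the gas phase came out 8.5 kcal/mol too low.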